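`CO[B:1](OC)[C:6](C)(C)[C:2]#[CH:8].FC[CH:3]=[O:7]`

Two methoxy groups sit on B1 and two methyl groups on C6 in `CO[B:1](OC)[C:6](C)(C)[C:2]#[CH:8].FC[CH:3]=[O:7]>>CO[B:1](OC)[O:7][C@H:3](CF)[CH:8]=[C:2]=[C:6](C)C`. C6 is joined to B1 and to C2, and C2 carries the triple bond out to C8, which bears one hydrogen. On the other molecule, C3 is an aldehyde carbon with O7 as its oxygen, one hydrogen and a fluoromethyl group beside it. Partner A is `[CH:8]#[C:2][C:6](C)(C)[B:1](OC)OC`, which bears B1, C2, C6 and C8, and partner B is `[O:7]=[CH:3]CF`, which bears C3 and O7.

As drawn, from left to right, this step is a propargylboration of an aldehyde, in which the far end of the triple bond takes the carbonyl carbon over a ring of six.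

Which bonds have to change? Comparing the two sides of the drawing, C8-C3 forms and B1-O7 forms, while C6-B1 breaks. The triple bond C8-C2 ends as a double bond, C2-C6 rises to a double bond, and O7-C3 drops to a single bond.

Which partner's filled orbital lies closer to the other's empty one? The gap from the HOMO of partner A to the LUMO of partner B at B3LYP-D3(BJ)/def2-SVP, 5.4 eV, is smaller than the gap from the HOMO of partner B to the LUMO of partner A at B3LYP-D3(BJ)/def2-SVP, 8.2 eV.

Then the transition state, where the reacting atoms form a ring of six atoms. How long are the three bonds there? The optimised structure has lengths of 2.39 Å for C8-C3 and 1.62 Å for B1-O7 and 1.73 Å for C6-B1 at the transition state. The ends of the path supply the yardsticks: C8-C3 at 1.52 Å and B1-O7 at 1.37 Å at the product end of the path, and C6-B1 at 1.62 Å at the reactant end of the path.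

How far has each bond come? To put that in bond orders, note that the bond orders are of Wiberg's kind, in the IAO basis and the charges are IAO charges, at B3LYP-D3(BJ)/def2-SVP. C8-C3 stands at 19% of its change in bond order at the transition state. On the boron side, B1-O7 stands at 55% of its change in bond order, while C6-B1 stands at 21% of its change in bond order.

Where between reactant and product does this place the saddle point? The three forming and breaking bonds have made 32% of their change in bond order on average, and the transition state is early.

Which bond has moved on the furthest, then? At the transition state, B1-O7 is further along than C8-C3, and B1-O7 is further along than C6-B1 at the transition state. The bond order of B1-O7 at the transition state, 0.62, is larger than that of C8-C3, 0.19. As for the sequence, along the path C6-B1 lags behind B1-O7.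

Does anything stop between the two ends? The path runs in two stages through a single transition state, with no minimum between them. The motion across the saddle point comes with a single imaginary frequency of 200i cm-1, and of the stretching of the three forming and breaking bonds in the imaginary mode, C8-C3 makes up 82%.

How high is the climb to this point? Here the level is ωB97M-V/def2-TZVP//B3LYP-D3(BJ)/def2-SVP in the gas phase, energies are told in free energy (harmonic, 1 M) and a barrier is measured from the complex of the two partners, save where something else is named. The calculation gives a 14.4 kcal/mol barrier at ωB97M-V/def2-TZVP//B3LYP-D3(BJ)/def2-SVP in the gas phase, in free energy (harmonic, 1 M), above the complex of the two partners.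

And where does the step end? It ends in `COB(OC)O[C@@H](C=C=C(C)C)CF`, with a -44.5 kcal/mol reaction energy at ωB97M-V/def2-TZVP//B3LYP-D3(BJ)/def2-SVP in the gas phase, in free energy (harmonic, 1 M), between the minima at the two ends of the path.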